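Let us put the step on the board and read the bonds off it: `FC(F)(F)[C:8]([CH+][C:6](Cl)=[CH2:9])=[CH2:4]>>FC(F)(F)[C:8]1=C[C+:6](Cl)[CH2:9][CH2:4]1`. One bond has to be made, C9-C4, and none has to be broken. C9 and C4 are the two methylene ends of the open cation, and they join to each other. C9-C6 drops to a single bond, C8-C4 drops to a single bond, and the bond from C8 to the unlabelled central carbon rises to a double bond. Look at what stays where: the chlorine stays on C6 and the trifluoromethyl group stays on C8. The formal positive charge, drawn on the unlabelled central carbon on the left, is drawn on C6 on the right. The product is a five-membered ring of carbon atoms. As drawn, from left to right, this step is a 4 pi electrocyclic ring closure of a pentadienyl cation.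

So we have a drawing, and now we have questions for it. How high is the saddle point between these two structures? From which point on the surface do we start counting? And if we keep the structures and change only the method, what happens to that number?

Before we write any energy on the board, we fix the convention: the level is ωB97M-V/def2-TZVP//B3LYP-D3(BJ)/def2-SVP in the gas phase and the energies are given in electronic energy, unless something else is named; a barrier is counted from the reactant at its lowest located minimum. We start there: the calculation places the saddle point at a barrier of 6.6 kcal/mol in electronic energy above the reactant at its lowest located minimum at ωB97M-V/def2-TZVP//B3LYP-D3(BJ)/def2-SVP in the gas phase.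

That is one zero. The end of the path on the reactant side is a minimum too, and it serves as a starting point of its own. Counted from that end of the path, the saddle point comes out at a barrier of 2.9 kcal/mol in electronic energy above the minimum at the reactant end of the path at ωB97M-V/def2-TZVP//B3LYP-D3(BJ)/def2-SVP in the gas phase. Both numbers belong to one saddle point, and we keep each with its zero written beside it.

Now the level of theory. We leave the geometries alone and work out the energies again on them. In the calculation, keeping the structures of the saddle point and of the minima on both sides as B3LYP-D3(BJ)/def2-SVP gave them, the barrier in electronic energy above the reactant at its lowest located minimum in the gas phase is 8.5 kcal/mol at B3LYP-D3(BJ)/def2-SVP, 8.0 kcal/mol at M06-2X/def2-TZVP, 7.4 kcal/mol at PBE0-D3(BJ)/def2-SVP, 8.1 kcal/mol at ωB97X-D/def2-SVP and 6.6 kcal/mol at ωB97M-V/def2-TZVP.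

On the board, the shifts go in a column beside those numbers. Set against B3LYP-D3(BJ)/def2-SVP, M06-2X/def2-TZVP//B3LYP-D3(BJ)/def2-SVP moves the barrier, counted from the reactant at its lowest located minimum, by 0.5 kcal/mol, which counts as about the same, both in electronic energy in the gas phase. The next entry in the column: set against B3LYP-D3(BJ)/def2-SVP, ωB97X-D/def2-SVP//B3LYP-D3(BJ)/def2-SVP moves the barrier, counted from the reactant at its lowest located minimum, by 0.4 kcal/mol, which counts as about the same, both in electronic energy in the gas phase. The final entry: set against B3LYP-D3(BJ)/def2-SVP, PBE0-D3(BJ)/def2-SVP//B3LYP-D3(BJ)/def2-SVP lowers the barrier, counted from the reactant at its lowest located minimum, by 1.1 kcal/mol, both in electronic energy in the gas phase.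

That leaves the question of where the path goes once it is past the saddle point. The path has a -36.7 kcal/mol reaction energy in electronic energy between the minima at the two ends of the path at B3LYP-D3(BJ)/def2-SVP in the gas phase. The step has a -39.3 kcal/mol reaction energy in electronic energy between the minima at the two ends of the path at ωB97M-V/def2-TZVP//B3LYP-D3(BJ)/def2-SVP in the gas phase.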